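`CO[C@@:3]1(c2ccoc2)[CH:5]=[CH:1][C:7]1=O`

Look at what sits on C3 in this step: `CO[C@@:3]1(c2ccoc2)[CH:5]=[CH:1][C:7]1=O>>CO/[C:3](c1ccoc1)=[CH:5]/[CH:1]=[C:7]=O`. C3 carries a methoxy group and a furyl group, and its other two neighbours are C5 and the carbonyl carbon C7. C3, C5, C1 and C7 make up a four-membered ring, with the double bond of the ring between C5 and C1. What has to change? C7-C3 breaks. C7-C1 rises to a double bond, C5-C3 rises to a double bond, and C1-C5 drops to a single bond. The oxygen stays on C7, so C7 becomes the central carbon of a ketene unit.

The step drawn here, read from left to right, is an electrocyclic ring opening of a cyclobutenone to a vinylketene.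

What would you predict from the drawing alone? The forecaster reasoned that the methoxy group would donate into the developing pi system at C3. That should ease the twisted transition state and bring the barrier under that of a bare cyclobutenone. The forecaster assumed the ketene to be an unstable group and expected a bare ring opening to be close to thermoneutral or slightly uphill. It also expected the methoxy and furyl groups on the new double bond to stabilise the conjugated open form, and it concluded that the product should lie below the ring.

So how high is the climb? What follows is electronic energy at ωB97M-V/def2-TZVP on geometries from B3LYP-D3(BJ)/def2-SVP in the gas phase wherever nothing else is named, with each barrier counted from the reactant at its lowest located minimum. For this ring opening the calculation gives a barrier in electronic energy above the reactant at its lowest located minimum at ωB97M-V/def2-TZVP//B3LYP-D3(BJ)/def2-SVP in the gas phase that comes to 26.7 kcal/mol. The blind forecast of 26.0 kcal/mol for the barrier in electronic energy above the reactant at its lowest located minimum at ωB97M-V/def2-TZVP//B3LYP-D3(BJ)/def2-SVP in the gas phase lies 0.7 kcal/mol under the calculated value and counts as a hit.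

From where else can you count? A second count brings a barrier in electronic energy above the minimum at the reactant end of the path at ωB97M-V/def2-TZVP//B3LYP-D3(BJ)/def2-SVP in the gas phase that comes to 26.1 kcal/mol.

Now keep the geometries and change the level. The barrier in electronic energy above the reactant at its lowest located minimum in the gas phase, always with the saddle point and the minima on both sides as optimised at B3LYP-D3(BJ)/def2-SVP, comes to 21.2 kcal/mol at B3LYP-D3(BJ)/def2-SVP, 21.7 kcal/mol at B3LYP/6-31G(d), 26.3 kcal/mol at M06-2X/6-31G(d) and 26.7 kcal/mol at ωB97M-V/def2-TZVP. What does one swap of level do to that number? In electronic energy in the gas phase, the change from B3LYP-D3(BJ)/def2-SVP to B3LYP/6-31G(d)//B3LYP-D3(BJ)/def2-SVP moves the barrier, counted from the reactant at its lowest located minimum, by 0.5 kcal/mol, which counts as about the same. And the other swap? In electronic energy in the gas phase, the change from B3LYP-D3(BJ)/def2-SVP to M06-2X/6-31G(d)//B3LYP-D3(BJ)/def2-SVP raises the barrier, counted from the reactant at its lowest located minimum, by 5.1 kcal/mol.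

Where does the step lead? It leads to the open form `CO/C(=C/C=C=O)c1ccoc1`. The path shows a reaction energy in electronic energy between the minima at the two ends of the path at ωB97M-V/def2-TZVP//B3LYP-D3(BJ)/def2-SVP in the gas phase that comes to -5.8 kcal/mol. The same path has a reaction energy in electronic energy between the minima at the two ends of the path at B3LYP-D3(BJ)/def2-SVP in the gas phase that comes to -10.4 kcal/mol. The step comes with a reaction energy in electronic energy between the separate, relaxed molecules of the two sides at ωB97M-V/def2-TZVP//B3LYP-D3(BJ)/def2-SVP in the gas phase that comes to -6.1 kcal/mol. On the balance between ring and open form, the blind forecast of -3.0 kcal/mol for the reaction energy in electronic energy between the separate, relaxed molecules of the two sides at ωB97M-V/def2-TZVP//B3LYP-D3(BJ)/def2-SVP in the gas phase lies 3.1 kcal/mol over the calculated value.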